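Put yourself in the forecaster's seat. What could it see? It had the structures, the bonds that change, the level and the medium, and it could see no number from the calculation. Here is the step as drawn, with labels on the reacting atoms: `C(c1cc(-c2c(F)cc(cc2)F)[cH:7][cH:8][c:3]1O)(=O)N/N=C/c1sc(C)cc1.[CH3:2]>>c1c(c(C2=CC(=[C:3](O)[C@H:8]([CH3:2])[CH:7]2)C(=O)N/N=C/c2ccc(s2)C)ccc1F)F`. Read it with me. C2 is the carbon of the methyl radical. C8 is a ring carbon that carries a hydrogen, and it sits between C7 and C3. C3 bears the hydroxyl group. In the product C8 carries the methyl group, and C8-C2 is the bond that forms. Keep an eye on the ring bonds C7-C8 and C8-C3 as well.

The step is an addition of a small carbon radical to a ring carbon of a six-membered aromatic ring.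

What would you make of this with no numbers? The forecaster reasoned that the ring gives up its aromatic stabilization and that part of this cost should be paid at the transition state. It reasoned that the step should therefore have a real barrier despite releasing energy overall. The forecaster expected the unpaired electron to spread over C7, C3 and the ring carbon para to C8. It reasoned that the hydroxyl group on C3 would give a small stabilization through its lone pair. The forecaster judged that the amide carbonyl and the difluorophenyl group would sit on nodal positions and would act only weakly. It concluded that the hydroxyl and acyl effects should largely offset each other. The forecaster therefore expected a barrier close to that for methyl addition to benzene or slightly below it. It pictured an early transition state. The forecaster expected the forming bond to stay clearly longer than a normal single bond.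

Now turn to the calculation. For all the energies that come next, energies are gas-phase electronic energy, counted from the separate molecules.

The origin of geometries and energies is the neural network potential OrbMol v2.

What is the energy balance of the step? You get a reaction energy that comes to -19.6 kcal/mol between the isolated, relaxed molecules of both sides. And how high does the barrier lie? The calculation yields a 7.6 kcal/mol barrier. The blind guess of 7.5 kcal/mol for the barrier came out 0.1 kcal/mol too low. One initial conformer stands behind the barrier.

What about the geometry? The ring shows a C7-C8 length of 1.37 Å at the path's reactant end, a C7-C8 distance of 1.40 Å in the transition structure and a C7-C8 distance of 1.49 Å in the path's last minimum. Beside these stand a C8-C3 distance of 1.40 Å at the path's start, a C8-C3 distance of 1.42 Å at the saddle and a C8-C3 distance of 1.50 Å at the path's product end. And the new bond? For that one the computation finds a C8-C2 separation of 1.54 Å at the product end and a C8-C2 distance of 2.20 Å at the transition state. The forecast of 2.28 Å for C8-C2 was 0.08 Å too long. The potential imitates ωB97M-V/def2-TZVPD. A correction fitted to DFT on steps of this kind raised the energy of the separated reactants by four tenths of a kcal/mol.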